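`C[N:4]1[C:9](=[O:7])[C:3](=O)[C:2](Cl)=[C:6]1c1c(F)c(F)c(F)c(F)c1F>>C/[N:4]=[C:6](\c1c(F)c(F)c(F)c(F)c1F)[C:2](Cl)=[C:3]=O.[C-:9]#[O+:7]`

`C[N:4]1[C:9](=[O:7])[C:3](=O)[C:2](Cl)=[C:6]1c1ccccc1>>C/[N:4]=[C:6](\c1ccccc1)[C:2](Cl)=[C:3]=O.[C-:9]#[O+:7]`

The two reactions shown share their class: either one, taken from left to right as drawn, is a loss of carbon monoxide from a pyrrole-2,3-dione to an imidoylketene.

The pentafluorophenyl member and the phenyl member share their core. Each left-hand side is one molecule built on a five-membered ring of one nitrogen and four carbons. N4 carries a methyl group, C9 and C3 are neighbouring carbonyl carbons with O7 on C9, C2 carries chlorine, and C2 and C6 share the double bond of the ring. Each right-hand side is two molecules. One is an open chain in which N4 with its methyl group is joined to C6, C6 to C2 and C2 to C3, with C3 carrying its oxygen. The other is carbon monoxide, made of C9 and O7.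

N4-C9 breaks and C9-C3 breaks, and with these two bonds gone the ring is open and C9 has left the chain. The right-hand side joins no pair of atoms that stood apart on the left-hand side. Its new bonds are added bonds between neighbours: N4-C6 rises to a double bond, C3-C2 rises to a double bond and C9-O7 rises to a triple bond, while C2-C6 drops to a single bond.

The one group that is changed stands on C6 on both sides: pentafluorophenyl in the pentafluorophenyl member, phenyl in the phenyl member. C6 is itself an atom whose bonds change. N4, an end of the broken N4-C9, is bonded to C6; C3, an end of the broken C9-C3, sits one atom off, with C2 between.

One definition serves both members: right-hand side less left-hand side, taken between the separate, relaxed molecules of the two sides; reaction energies are ranked with their signs, the more negative being the lower, and not ranked at 1.0 kcal/mol or less apart; the same structures, optimised at B3LYP-D3(BJ)/def2-SVP, are used for both kinds of energy, and the harmonic frequencies come from that level; only the kind of energy changes; level and medium stay B3LYP-D3(BJ)/def2-SVP and the gas phase; free energy is meant at 298.15 K, with each molecule as an ideal gas at 1 atm; where one molecule becomes two, vibration is traded for the free motion of a further molecule, and the entropy so gained puts the reaction energy in free energy below the electronic one.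

The pentafluorophenyl member's reaction energy in electronic energy amounts to 43.8 kcal/mol, the phenyl member's to 47.0 kcal/mol; the difference comes to 3.2 kcal/mol, and the lower value belongs to the pentafluorophenyl member.

In free energy the reaction energy of the pentafluorophenyl member is 27.1 kcal/mol and that of the phenyl member 30.2 kcal/mol; the difference comes to 3.1 kcal/mol, and the lower value belongs to the pentafluorophenyl member.

Run the phenyl member's reaction forwards and the pentafluorophenyl member's backwards, on paper: the energy of that exchange is the phenyl member's reaction energy less the pentafluorophenyl member's.

The step from electronic energy to free energy changes the reaction energy of the pentafluorophenyl member by -16.7 kcal/mol and that of the phenyl member by -16.8 kcal/mol; the difference was +3.2 kcal/mol and becomes +3.1 kcal/mol: a change of 0.1 kcal/mol.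

For this class the count runs over 252 pairs, which draw on 158 reactions: the median shift of a reaction energy is 16.5 kcal/mol in size, the median change of a difference 0.4 kcal/mol; eight in ten differences change by 0.9 kcal/mol or less; ranking is possible in electronic energy for 196 pairs: in free energy the ranking comes out the same in 190, opposite in none, too close to call in 6; this pair is one of the pairs counted for the class.

Looking ahead to the next pair of this class, the difference in free energy can be put equal to the one in electronic energy, a rule that is off by 0.9 kcal/mol or less eight times out of ten; the ranking is kept in 190 of 196 ranked pairs; single reaction energies are shifted at least twice as much, 16.5 kcal/mol against 0.4 kcal/mol in the median; agreement between the two settings is counted; the accuracy of the harmonic treatment is a separate matter.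

Held against that rule, this pair's difference changes by 0.1 kcal/mol, within the rule's 0.9 kcal/mol; the pentafluorophenyl member stays the lower member, in electronic energy and in free energy.

How often such an estimate holds was counted on some computed cases of the class; for further cases it may hold less often.

The electronic reaction energies are better taken from ωB97M-V/def2-TZVP, which on the same geometries gives +33.5 kcal/mol for the pentafluorophenyl member and +36.6 kcal/mol for the phenyl member.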